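Let's start at the board with one reactant, the propanoyl member: `CCC(=O)[C:3]1=[C:1](C)[C@@H:6]2CC[C@H:2]1[C:4]2=[O:5]`. Find the labelled atoms and read off what sits on each of them. C3 and C1 are joined by a double bond. C1 carries a methyl group, and C3 carries the propanoyl group, whose carbonyl carbon is bonded straight to C3. C2 and C6 each carry one hydrogen, and each is joined to C4, a carbonyl carbon with O5 as its oxygen. C3 is bonded to C2, and C1 is bonded to C6. A chain of two methylene groups joins C2 to C6 as well. Take out the carbonyl link and the rest of the skeleton is a six-membered ring with one double bond.

Now look at the reaction as drawn: `CCC(=O)[C:3]1=[C:1](C)[C@@H:6]2CC[C@H:2]1[C:4]2=[O:5]>>CCC(=O)[C:3]1=[CH:2]CC[CH:6]=[C:1]1C.[C-:4]#[O+:5]`. What has to happen? C6-C4 and C2-C4 both break, in the same step. C4 and O5 leave as carbon monoxide, `[C-]#[O+]`, and what stays behind is `CCC(=O)[C:3]1=[CH:2]CC[CH:6]=[C:1]1C`. Read that product with care: C6-C1 rises to a double bond, C3-C2 rises to a double bond, and C1-C3 drops to a single bond, while in the carbon monoxide C4-O5 rises to a triple bond.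

All four members share these bond changes, and all four have the methyl group on C1. What differs is the group on C3 alone. You have already met the propanoyl case. The propyl member, `CCC[C:3]1=[C:1](C)[C@@H:6]2CC[C@H:2]1[C:4]2=[O:5]`, has a saturated three-carbon chain there. The methyl member, `C[C:1]1=[C:3](C)[C@H:2]2CC[C@@H:6]1[C:4]2=[O:5]`, has a methyl group, which puts the same group on C3 and on C1. The acetyl member, `CC(=O)[C:3]1=[C:1](C)[C@@H:6]2CC[C@H:2]1[C:4]2=[O:5]`, has a two-carbon group there, again with a carbonyl carbon bonded to C3.

Where does the variation sit relative to the bonds that break? The group is bonded to C3, C3 is bonded to C2, and C2 is bonded to C4. You can sort the members by the atom attached to C3: the propanoyl and acetyl members put a carbonyl carbon there, the propyl and methyl members a saturated carbon.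

Three questions are open. How high is the barrier in each member? Does another quantity shift from member to member along with it? And what do the transition states look like?

Before any energy, settle the convention: barriers are counted from the reactant at its lowest located minimum; unless something else is named they are given in electronic energy, in the gas phase, at ωB97M-V/def2-TZVP//B3LYP-D3(BJ)/def2-SVP. Pair the two three-carbon groups to begin with. The barrier in electronic energy above the reactant at its lowest located minimum at ωB97M-V/def2-TZVP//B3LYP-D3(BJ)/def2-SVP in the gas phase for the propanoyl member, 39.0 kcal/mol, is lower than that for the propyl member, 40.5 kcal/mol. Now pair the other two members. The barrier in electronic energy above the reactant at its lowest located minimum at ωB97M-V/def2-TZVP//B3LYP-D3(BJ)/def2-SVP in the gas phase for the methyl member, 39.7 kcal/mol, and that for the acetyl member, 38.7 kcal/mol, are about the same. The four barriers span a range of 1.8 kcal/mol between the lowest and the highest value of the barrier in electronic energy above the reactant at its lowest located minimum at ωB97M-V/def2-TZVP//B3LYP-D3(BJ)/def2-SVP in the gas phase in the series.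

Which other quantity changes from member to member? Take the reaction energy, and start with a reaction energy of 10.8 kcal/mol in electronic energy between the separate, relaxed molecules of the two sides at ωB97M-V/def2-TZVP//B3LYP-D3(BJ)/def2-SVP in the gas phase for the propanoyl member. Beside it stands a reaction energy of 10.2 kcal/mol in electronic energy between the separate, relaxed molecules of the two sides at ωB97M-V/def2-TZVP//B3LYP-D3(BJ)/def2-SVP in the gas phase for the propyl member. Then comes a reaction energy of 9.4 kcal/mol in electronic energy between the separate, relaxed molecules of the two sides at ωB97M-V/def2-TZVP//B3LYP-D3(BJ)/def2-SVP in the gas phase for the methyl member. Finally, there is a reaction energy of 10.4 kcal/mol in electronic energy between the separate, relaxed molecules of the two sides at ωB97M-V/def2-TZVP//B3LYP-D3(BJ)/def2-SVP in the gas phase for the acetyl member.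

Now move to the transition state itself. How long is C2-C4 there? In rising order of the length of C2-C4 at the transition state: the acetyl member, 2.04 Å, and the propanoyl member, 2.04 Å, about the same; the methyl member, 2.09 Å, and the propyl member, 2.10 Å, about the same.

A length is one view, and bond orders give you a second. Bond orders are Wiberg bond orders in the IAO basis, at B3LYP-D3(BJ)/def2-SVP. Where on the path does the transition state stand? The transition state is central in all four members. What share of its change has C6-C4 made at that point? In rising order of the share of its change in bond order that C6-C4 has made at the transition state: the methyl member, 56%, and the propyl member, 56%, about the same; the acetyl member, 64%, and the propanoyl member, 64%, about the same.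

Take C2-C4 in the same four structures. C2-C4 has covered 54% of the way to its product bond order at the transition state of the propanoyl member, and C2-C4 has covered 54% of the way to its product bond order at the transition state of the acetyl member. C2-C4 has covered 56% of the way to its product bond order at the transition state of the methyl member, and C2-C4 has covered 57% of the way to its product bond order at the transition state of the propyl member. Set the two bonds of the methyl member side by side, then those of the propyl member. C2-C4 and C6-C4 are about equally far along at the transition state of the methyl member, and at the transition state of the propyl member, C2-C4 and C6-C4 are about equally far along.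

Now take the two breaking bonds as one number per member. The two breaking bonds have made 59% of their change in bond order on average at the transition state of the propanoyl member, and the two breaking bonds have made 59% of their change in bond order on average at the transition state of the acetyl member. For the remaining two members, the two breaking bonds have made 56% of their change in bond order on average at the transition state of the methyl member, and the two breaking bonds have made 56% of their change in bond order on average at the transition state of the propyl member.

How evenly do the two bonds change in each member? In rising order of the synchronicity at the transition state: the acetyl member, 0.91, and the propanoyl member, 0.91, about the same; the methyl member, 0.99, and the propyl member, 0.99, about the same.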